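How does the step `C[N+:9](=[CH2:5])[CH-:8][C:2](CC#N)=[C:3](C)[CH3:10]>>C[N:9]([CH3:5])/[CH:8]=[C:2](/CC#N)[C:3](C)=[CH2:10]` run, and how high is its barrier?

H10-C10 has to break and H10-C5 has to form. The step drawn here, read from left to right, is a [1,6] shift of hydrogen from a methyl group, cis to the dipole on the far carbon of the vinyl group, to the methylene end of a vinyl azomethine ylide, giving an N-methyl-1-aminodiene. The drawing gives the setting. C10 is a methyl carbon on C3, and C3 bears another methyl group as well. C3 is doubly bonded to C2, which carries a cyanomethyl group and is joined to C8. C8 bears the formal negative charge and is bonded to N9, which bears the formal positive charge, a methyl group and a double bond to C5. H10 therefore crosses between the two ends of the chain C10, C3, C2, C8, N9, C5. In the same step, C10-C3 rises to a double bond, C2-C8 rises to a double bond, C3-C2 drops to a single bond and N9-C5 drops to a single bond. The product is neutral, and C5 has become a methyl group on N9.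

How long are the two bonds to H10 on the way across? The optimised path opens with H10-C10 at 1.12 Å at the reactant end of the path. Next comes H10-C5 at 1.53 Å and H10-C10 at 1.27 Å at the transition state, with a single imaginary frequency of 842i cm-1. The new methyl group on N9 has H10-C5 at 1.11 Å at the product end of the path.

How far has each bond come? The charges are IAO charges and the bond orders are of Wiberg's kind, in the IAO basis, at B3LYP-D3(BJ)/def2-SVP. The calculation finds a bond order of 0.34 for H10-C5 at the transition state and a bond order of 0.59 for H10-C10. H10-C5 stands at 33% of its change in bond order, and H10-C10 stands at 34% of its change in bond order. H10-C10 and H10-C5 are about equally far along at the transition state. The chain between the two ends shows a bond order of 1.26 for C10-C3 at the transition state and a bond order of 1.37 for C2-C8. It also has a bond order of 1.43 for C3-C2 and a bond order of 1.24 for N9-C5.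

Where does this point lie between reactant and product? On average the two forming and breaking bonds stand at 34% of their change in bond order, and the transition state is early. How many stages does the path have? The path runs in one stage.

Which of the two bonds carries the motion of the crossing? H10-C5 makes up 60% of the stretching of the two forming and breaking bonds in the imaginary mode, and H10-C10 makes up 40% of the stretching of the two forming and breaking bonds in the imaginary mode. What charge does H10 carry across? The calculation has H10 with a charge of 0.13 e at the reactant end of the path and then H10 with a charge of 0.14 e at the transition state.

Now the energy. Unless something else is named, an energy here is a free energy (harmonic, 1 atm) at ωB97M-V/def2-TZVP on geometries from B3LYP-D3(BJ)/def2-SVP in the gas phase and a barrier is counted from the reactant at its lowest located minimum. How high is the barrier? The computed answer is a barrier of 6.3 kcal/mol at ωB97M-V/def2-TZVP//B3LYP-D3(BJ)/def2-SVP in the gas phase, in free energy (harmonic, 1 atm), above the reactant at its lowest located minimum. Does the surrounding medium move it? Going from the gas phase to the SMD (solvation model based on density) continuum model of acetonitrile at B3LYP-D3(BJ)/def2-SVP, in electronic energy, moves the barrier, counted from the reactant at its lowest located minimum, by 0.4 kcal/mol: the two values count as about the same.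

Where does the step end? The computed profile closes with a reaction energy of -24.3 kcal/mol at ωB97M-V/def2-TZVP//B3LYP-D3(BJ)/def2-SVP in the gas phase, in free energy (harmonic, 1 atm), between the reactant and the product, each at its lowest located minimum.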